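What could the forecaster look at, and what stayed hidden from it? It had the two structures, the bonds that change, the level, the medium and the question asked; of the calculation's numbers it had none. The reaction as drawn is `C1CO[B:4]([CH2:6][C:9](C2CCC2)=[O:3])OC1>>C1CO[B:4]([O:3][C:9](C2CCC2)=[CH2:6])OC1`. As drawn, from left to right, this step is a 1,3-shift of boron from carbon to oxygen in an alpha-boryl ketone.

What can anyone read off that drawing? The left-hand molecule holds two rings: a six-membered one of boron, two oxygens and three carbons, and a four-membered carbocycle. Outside the boron ring runs a short chain: B4 is bonded to the methylene carbon C6, C6 to the carbonyl carbon C9, and C9 carries O3 as its carbonyl oxygen. The cyclobutyl group stands on C9. On the right, B4-O3 forms and B4-C6 breaks, C6-C9 gains double-bond character and C9-O3 drops to a single bond. The drawing tells which bonds are made and lost. What it leaves open is how high the pass between the two sides lies, how long the two boron bonds are at the top, and how far along the path that top stands.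

The forecaster pictured B4 passing from C6 to O3 through a cyclic transition state. The forecaster reasoned that coordination of O3 to boron should be the key interaction along the path. It thought that lone pairs on the ring oxygens would partly fill the empty p orbital of B4, and it reasoned that this should raise the barrier somewhat. The forecaster judged that so much reorganisation of bonds should cost energy, and it guessed a figure for the barrier on that ground. The forecaster argued that a boron-oxygen bond should be stronger than a boron-carbon bond, and it concluded that the step should run strongly downhill. From that the forecaster inferred that the transition state should be early. It guessed that B4-C6 would be stretched only somewhat and that B4-O3 would still be long.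

None of this can be taken on trust, so each question goes to the calculation in turn. Is the structure between the two sides a true saddle point? The optimised structure has a single imaginary frequency of 482i cm-1. Along the path the bonds change in one stage.

How high, then, is the pass? A convention has to stand before any height is named: unless the sentence names something else, read every energy as electronic energy at ωB97M-V/def2-TZVP on geometries from B3LYP-D3(BJ)/def2-SVP in the gas phase and every barrier as measured from the reactant at its lowest located minimum. On the geometries optimised at B3LYP-D3(BJ)/def2-SVP, the saddle point's and those of the minima on both sides, the barrier in electronic energy above the reactant at its lowest located minimum in the gas phase comes to 28.9 kcal/mol at B3LYP-D3(BJ)/def2-SVP, 26.5 kcal/mol at M06-2X/def2-TZVP, 31.3 kcal/mol at ωB97X-D/6-311+G(d,p), 28.0 kcal/mol at ωB97X-D/def2-SVP and 27.4 kcal/mol at ωB97M-V/def2-TZVP. The blind forecast of 25.0 kcal/mol for the barrier in electronic energy above the reactant at its lowest located minimum at ωB97M-V/def2-TZVP//B3LYP-D3(BJ)/def2-SVP in the gas phase was 2.4 kcal/mol too low.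

And what lies on the far side? The calculation gives a reaction energy of -9.0 kcal/mol at ωB97M-V/def2-TZVP//B3LYP-D3(BJ)/def2-SVP in the gas phase, in electronic energy, between the reactant and the product, each at its lowest located minimum.

Now the geometry, beginning with the bond that breaks. Its starting point has to be known, and the reactant has B4-C6 measuring 1.58 Å at the reactant end of the path. The optimised saddle point has B4-C6 measuring 1.87 Å at the transition state. The forecast of 1.85 Å for B4-C6 was 0.02 Å too short, which counts as a hit.

The bond that forms needs the same two reference points. The path ends with B4-O3 measuring 1.37 Å at the product end of the path. The saddle point itself has B4-O3 measuring 1.56 Å at the transition state. The forecast of 1.95 Å for B4-O3 was 0.39 Å too long.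

Lengths alone leave open how much bonding is present at the top, and what has to be known there is electronic. Charges are IAO charges and bond orders are Wiberg bond orders in the IAO basis, at B3LYP-D3(BJ)/def2-SVP. At the migrating atom, the calculation has B4 with a charge of 0.50 e at the reactant end of the path, next to B4 with a charge of 0.55 e at the transition state. The receiving oxygen shows O3 with a charge of -0.42 e at the reactant end of the path, next to O3 with a charge of -0.39 e at the transition state. The carbon that gives up boron shows C6 with a charge of -0.46 e at the reactant end of the path, next to C6 with a charge of -0.46 e at the transition state.

What do the bond orders say? The two boron bonds stand at B4-O3 with a bond order of 0.66 and B4-C6 with a bond order of 0.51. The chain between them has C6-C9 with a bond order of 1.32 and C9-O3 with a bond order of 1.31.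

Which atoms carry the motion across the saddle point? In that mode, B4-O3 makes up 26% of the stretching of the two forming and breaking bonds in the imaginary mode, and B4-C6 makes up 74% of the stretching of the two forming and breaking bonds in the imaginary mode.

How far along the path does the top stand? B4-O3 has covered 60% of the way to its product bond order at the transition state, and B4-C6 has covered 46% of the way to its product bond order. The two forming and breaking bonds have made 53% of their change in bond order on average. The blind forecast that the transition state would be early does not hold: the transition state is central.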